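`C[c:9]1[cH:8][n:7][n:2][nH:6]1`

I start with what both reactions share. Each begins from a five-membered ring made of three nitrogens and two carbons: N6, N2, N7, C8, C9. N6 carries a hydrogen. C8 carries a hydrogen. In both reactions the ring opens at one place: N2-N6 breaks. The open chain that results is drawn with a double bond from N6 to C9, a formal negative charge on C8, a formal positive charge on N7 and a triple bond from N7 to N2. The reacting atoms are the five ring atoms themselves.

Here is the methyl member as a whole: `C[c:9]1[cH:8][n:7][n:2][nH:6]1>>[H]/[N:6]=[C:9](\C)[CH-:8][N+:7]#[N:2]`. Here is the ethynyl member: `C#C[c:9]1[cH:8][n:7][n:2][nH:6]1>>[H]/[N:6]=[C:9](\C#C)[CH-:8][N+:7]#[N:2]`.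

Now the one change. The group on C9 is methyl in `C[c:9]1[cH:8][n:7][n:2][nH:6]1` and ethynyl in `C#C[c:9]1[cH:8][n:7][n:2][nH:6]1`. Where does C9 sit? It is bonded to N6, one end of the bond that breaks. It is also bonded to C8, the atom that ends with the formal negative charge. I note that C9 is itself a reacting atom, next to the point of cleavage.

My questions are these. How high is the climb to ring opening in each member? Which way does the swap of groups move it, and by how much? How stretched is the breaking bond at the top? Where does the step end in energy?

I need a convention for what comes next: the level is ωB97M-V/def2-TZVP//B3LYP-D3(BJ)/def2-SVP in the gas phase and the energies are given in electronic energy, unless something else is named; a barrier is counted from the minimum at the reactant end of the path. For the climb, the calculation gives that going from the methyl member to the ethynyl member raises the barrier in electronic energy above the minimum at the reactant end of the path at ωB97M-V/def2-TZVP//B3LYP-D3(BJ)/def2-SVP in the gas phase by 1.6 kcal/mol, from 32.6 kcal/mol to 34.2 kcal/mol.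

I turn to the transition states. N6 is the neighbour of C9. N2-N6 is the bond I ask about. One note on terms is due here: the bond orders are of Wiberg's kind, in the IAO basis, at B3LYP-D3(BJ)/def2-SVP. According to the calculation, the two members are about the same in the N2-N6 distance and the share of its change in bond order that N2-N6 has made, all at the transition state. On the position along the path, the calculation finds that the transition state is late in both members.

Then the end of the step. Both products keep the group on C9, now attached to the carbon of the double bond to N6. By the calculation, the reaction energy in electronic energy between the minima at the two ends of the path at ωB97M-V/def2-TZVP//B3LYP-D3(BJ)/def2-SVP in the gas phase for the methyl member, 22.7 kcal/mol, is lower than that for the ethynyl member, 24.1 kcal/mol.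

One check is left, the climb at the level of the geometries. For the starting member the calculation gives a 28.2 kcal/mol barrier in electronic energy above the minimum at the reactant end of the path at B3LYP-D3(BJ)/def2-SVP in the gas phase for the methyl member. For the other it gives a 30.4 kcal/mol barrier in electronic energy above the minimum at the reactant end of the path at B3LYP-D3(BJ)/def2-SVP in the gas phase for the ethynyl member.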